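How far can the median of a class stand in for one of its members? Let us try it on the case we have on the whiteboard and keep our hands off the computer for a while.

The reactant is `[H]/[N:3]=[N+:5](\[NH-:1])[C:2](=O)O`. We read it atom by atom. N5 carries a formal positive charge and three neighbours: it is drawn with a double bond to N3, a single bond to N1, and a single bond to C2. N1 carries one hydrogen and the formal negative charge. C2 is the carbon of the carboxylic acid group. The product is `[H]/[N:3]=[N:5]\[NH:1][C:2](=O)O`. Now C2 sits on N1, and the formal charges are gone. The chain of three nitrogens is still there, so the acid carbon has simply moved from the middle nitrogen to its neighbour. Written as bonds: N1-C2 forms and C2-N5 breaks. At the transition state N1, C2 and N5 form a ring of three atoms, and N3 lies outside it.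

What makes this reaction one of a class, and over what are the numbers of that class counted?

The class is defined by the bonds that form, break and change their bond order (N1-C2 forms, C2-N5 breaks, and N1-N5 and N5-N3 change their bond order), by one reactant molecule and by the RGD1 data set, computed anew at B3LYP-D3(BJ)/def2-SVP; nothing else is shared by rule. The numbers of the class are counted over 38 of the reactions of this class from the RGD1 data set that we have computed anew, each with a path of our own that joins its two ends.

Before we write an energy down, we fix the convention: the level is ωB97M-V/def2-TZVP//B3LYP-D3(BJ)/def2-SVP in the gas phase and the energies are given in electronic energy, unless something else is named; a barrier is counted from the minimum at the reactant end of the path.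

With that settled, the anchor is a median barrier of the class of 57.8 kcal/mol in electronic energy above the minimum at the reactant end of the path. How wide is the spread around it? At one end we find a 10th-percentile barrier of the class of 24.8 kcal/mol. At the other end stands a 90th-percentile barrier of the class of 72.7 kcal/mol.

What does the card say for our own migration, and where does that land? Here the class card's estimate of 58.4 kcal/mol for the barrier in electronic energy above the minimum at the reactant end of the path at ωB97M-V/def2-TZVP//B3LYP-D3(BJ)/def2-SVP in the gas phase, made without this reaction, came out 19.2 kcal/mol too high. How does such a median do when we test it across the counted reactions? The test returns a mean absolute error of 16.0 kcal/mol for the card's own estimate of the barrier in electronic energy (the median of the other members), each member left out in turn.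

Now we turn to the case itself. For the shift of C2 the calculation finds a barrier of 39.2 kcal/mol in electronic energy above the minimum at the reactant end of the path at ωB97M-V/def2-TZVP//B3LYP-D3(BJ)/def2-SVP in the gas phase. And where does the path end? The product side comes with a reaction energy of -31.3 kcal/mol in electronic energy between the minima at the two ends of the path at ωB97M-V/def2-TZVP//B3LYP-D3(BJ)/def2-SVP in the gas phase. Set beside it, the card holds a median reaction energy of the class of 20.4 kcal/mol in electronic energy. As for the place of the top along the path, the saddle point is early.

The lengths remain. How long are the two bonds to C2 in the ring of three? The card offers a median N1-C2 length of 1.72 Å at the transition states of the class, and for the other bond a 10th-percentile C2-N5 length of 1.58 Å. For the bond to N1, the class card's estimate of 1.72 Å for N1-C2 at the transition state, made without this reaction, came out 0.07 Å too short. For the bond to N5, the class card's estimate of 1.75 Å for C2-N5 at the transition state, made without this reaction, came out 0.13 Å too long. In the optimised saddle point of our reaction, N1-C2 at the transition state, 1.79 Å, is longer than C2-N5, 1.62 Å.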